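In the step `COC(=O)[C:1]1=[CH:7][C@H:6]2C[C@@H](c3ncco3)[C@@H:4]1[O:3][C:9]2=O>>COC(=O)[C:1]1=[CH:4][C@H](c2ncco2)C[CH:6]=[CH:7]1.O=[C:9]=[O:3]`, which bonds between the labelled atoms have to be broken and made, and what stands on those atoms? The step drawn here, read from left to right, is a retro-Diels-Alder loss of carbon dioxide from the bicyclic adduct of a 2-pyrone and an alkene.

C6-C9 and C4-O3 are the two bonds that have to be broken. They tie the unit of O3 and C9 to the carbon ring: C6-C9 at its carbon and C4-O3 at its oxygen. The drawing has no bond forming between atoms that start unbonded. The reactant is a bicycle with C4 and C6 as bridgeheads, each bearing one hydrogen. Three bridges join them. One is C1 and C7, linked by a double bond, with a methyl ester group on C1 and one hydrogen on C7. One is the lactone unit of O3 and C9, in which C9 also bears a carbonyl oxygen. The third runs from C6 through a methylene group to a carbon bonded to C4; this carbon bears an oxazole ring, attached through the oxazole carbon between nitrogen and oxygen. In the six-membered carbon ring of the product, C6-C7 rises to a double bond, C1-C4 rises to a double bond, and C7-C1 drops to a single bond. The result is a ring diene with the ester group on C1. O3-C9 rises to a double bond, and C9 now carries two doubly bonded oxygens.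

The structures are the gas-phase ones throughout, and a solvent model is laid on them in single-point calculations; all barriers rest on electronic energies from B3LYP-D3(BJ)/def2-SVP; barriers are heights above the reactant at its lowest located minimum. In the gas phase this step's barrier is 34.4 kcal/mol; in a conductor-like polarizable continuum model of acetonitrile it is 33.9 kcal/mol, and the shift is -0.5 kcal/mol. In the class as counted, 400 steps, the median of the shifts is -1.8 kcal/mol, and -2.4 kcal/mol to -0.8 kcal/mol is the span of eight in ten; this step belongs to those counted and lies above that span. Should a further step of the class come up, its barrier in the gas phase less 1.8 kcal/mol stands for the one in the conductor-like model of acetonitrile, plus or minus 1.0 kcal/mol (so far does the span reach from its median); what the margin covers is the shift's spread among the counted steps, not a model's error; with 1.0 kcal/mol of margin on 1.8 kcal/mol, eight cases of ten share the sign of the shift, while its size runs from -2.4 kcal/mol to -0.8 kcal/mol. Worked through for this step, 34.4 kcal/mol less 1.8 kcal/mol equals 32.6 kcal/mol; the calculation in the conductor-like model of acetonitrile gives 33.9 kcal/mol, so that 1.3 kcal/mol lies between the two, outside the margin; without the 1.8 kcal/mol of the rule the gap is 0.5 kcal/mol, the smaller of the two: here the 1.8 kcal/mol takes the estimate further off.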